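Both reactants carry one five-membered ring with a ring oxygen, two neighbouring carbonyl groups and a cyano group. The reaction as drawn for the propyl member is `CCC[C:2]1=[C:3](C#N)[C:7](=[O:6])[C:8](=[O:5])[O:10]1>>CCC[C:2]([C:3](C#N)=[C:7]=[O:6])=[O:10].[C-:8]#[O+:5]`. The second member, `Cc1ccc([C:2]2=[C:3](C#N)[C:7](=[O:6])[C:8](=[O:5])[O:10]2)cc1`, has the same ring and bears a 4-methylphenyl group in place of the propyl chain. Two bonds break, O10-C8 and C8-C7, and C8 leaves with O5 as carbon monoxide. C7 ends as the central carbon of a ketene in `CCC[C:2](=[O:10])[C:3](=[C:7]=[O:6])C#N`. Along the way O10-C2 rises to a double bond, C3-C2 drops to a single bond, C7-C3 rises to a double bond, and C8-O5 rises to a triple bond. The varied group stands on C2, a carbon that is joined to O10, one end of the breaking bond O10-C8.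

From the structures the forecaster reasoned that the 4-methylphenyl group would extend the conjugation around the C3-C2 double bond and give the reactant extra delocalization. It reasoned that part of this stabilization would be lost on the way to the transition state, where the aryl ring would conjugate only with an ordinary aryl ketone. A propyl chain should act only weakly in both states, and its barrier should stay close to that of the bare ring. The forecaster concluded that the propyl member would have the lower barrier and that the gap would be real yet limited, since the aryl ring is not attached to the breaking bonds.

The level is ωB97M-V/def2-TZVP//B3LYP-D3(BJ)/def2-SVP in the gas phase, the energies are given in electronic energy and a barrier is counted from the reactant at its lowest located minimum, unless something else is named. The blind forecast that the propyl member would have the lower barrier holds: the barrier in electronic energy above the reactant at its lowest located minimum at ωB97M-V/def2-TZVP//B3LYP-D3(BJ)/def2-SVP in the gas phase for the propyl member, 27.0 kcal/mol, is lower than that for the 4-methylphenyl member, 30.0 kcal/mol. For the size of the gap, the blind forecast of 1.5 kcal/mol for the gap by which the propyl member would lie below the other, both barriers taken in electronic energy above the reactant at its lowest located minimum at ωB97M-V/def2-TZVP//B3LYP-D3(BJ)/def2-SVP in the gas phase, came out 1.5 kcal/mol too small, which counts as a hit. Stated from one member to the other, the barrier in electronic energy above the reactant at its lowest located minimum at ωB97M-V/def2-TZVP//B3LYP-D3(BJ)/def2-SVP in the gas phase of the 4-methylphenyl member lies 3.0 kcal/mol above that of the propyl member.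

The bond to ask about next is O10-C8, on the oxygen joined to C2, and then C8-C7. The charges are IAO charges and the bond orders are of Wiberg's kind, in the IAO basis, at B3LYP-D3(BJ)/def2-SVP. At the saddle points of the pair, the two members are about the same in the share of its change in bond order that O10-C8 has made, the share of its change in bond order that C8-C7 has made, the charge on O10, the charge on C8 and the charge on C7, all at the transition state. On the position along the path, the transition state is late in both members. Where the step ends, with the fragments apart, the reaction energy in electronic energy between the separate, relaxed molecules of the two sides at ωB97M-V/def2-TZVP//B3LYP-D3(BJ)/def2-SVP in the gas phase for the 4-methylphenyl member, 18.0 kcal/mol, is higher than that for the propyl member, 15.4 kcal/mol. Seen with the method that supplied the geometries, the barrier in electronic energy above the reactant at its lowest located minimum at B3LYP-D3(BJ)/def2-SVP in the gas phase for the 4-methylphenyl member, 33.4 kcal/mol, is higher than that for the propyl member, 28.5 kcal/mol.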